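What changes at the atoms when this sulfide meets peracetic acid, and how high is the barrier for it?

Start with what the drawing holds: `CC(C)CC[S:3]C.C[C:7](=[O:5])[O:1][OH:8]>>CC(C)CC[S@@:3](C)=[O:8].C[C:7]([OH:5])=[O:1]`. On the left, S3 carries two carbon groups: a methyl group and an isopentyl chain, whose two methylene groups lead away from sulfur toward the branching carbon. S3 has those two single bonds and nothing else attached to it. The partner is a peroxy acid. C7 bears a methyl group, a double bond to O5 and a single bond to O1. O1 is joined to O8, and O8 carries H8. The chain of heavy atoms runs from C7 through O1 to O8 and ends there with a hydrogen.

Now read the right side, atom by atom. S3 keeps both carbon groups and now holds O8, drawn with a double bond, and the product is drawn with one definite configuration at sulfur. O8 has left O1 and has parted from H8 as well. The former H8 stands on O5. The other product is acetic acid, in which C7 keeps its methyl group, O1 is the doubly bonded oxygen and O5 is the hydroxyl oxygen. The oxygen that reaches sulfur is the outer one of the peroxy pair, and the two oxygens on C7 trade roles.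

Two bonds form and two break, while the two carbon-oxygen bonds at C7 swap double and single character. All of this belongs to one step, with one saddle point between the partners and the products. How high is that saddle point above the complex of the two partners?

Each number in a solvent rests on single points at the gas-phase geometries, in electronic energy at B3LYP-D3(BJ)/def2-SVP, and is set against the gas phase; the barrier is counted from the complex of the two partners; up to 0.5 kcal/mol counts as about the same. For this step the calculation finds a barrier of 12.1 kcal/mol in the gas phase. Acetonitrile lowers the barrier by 3.8 kcal/mol in the conductor-like model and lowers it by 2.2 kcal/mol in SMD. Toluene lowers the barrier by 1.9 kcal/mol in the conductor-like model and lowers it by 0.9 kcal/mol in SMD. In the conductor-like model the barrier comes out 1.9 kcal/mol lower in acetonitrile than in toluene. By charge is meant the IAO charge. The named atoms are S3 of the sulfide and, in the peroxy acid, O8, O1, H8, C7 and O5; at them S3-O8 and H8-O5 form, O8-H8 and O8-O1 break, O1-C7 rises to a double bond and C7-O5 drops to a single bond. At the transition state the named atoms bear 0.69 e more charge, signs aside, than at the reactant end of the path. In every 100 steps computed alike whose named atoms bear over 0.10 e more charge, signs aside, at the transition state, acetonitrile in the conductor-like model lowers the barrier in 62, raises it in 17 and leaves it about the same in 21: this step belongs to the 62 with the lower barrier; in SMD acetonitrile lowers this step's barrier.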